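`[CuH:4]<-1<-2(<-[CH:3](=[CH2:1]1)[C@@H]1[C@@H](/C=C/C#CC#CC#CC)O1)<-[P](C)(C)c1ccccc1[P]2(C)C`

On both sides of the step the ring of oxygen and two carbons stays whole, with the configuration of its ring carbons as drawn. The unsaturated chain on that ring, with a methyl group at its end, stays as it is, and both phosphorus atoms stay on Cu4. The step is drawn here: `[CuH:4]<-1<-2(<-[CH:3](=[CH2:1]1)[C@@H]1[C@@H](/C=C/C#CC#CC#CC)O1)<-[P](C)(C)c1ccccc1[P]2(C)C>>[Cu:4]<-1(<-[P](C)(C)c2ccccc2[P]1(C)C)[CH2:1][CH2:3][C@@H]1[C@@H](/C=C/C#CC#CC#CC)O1`. What happens here is the shift of a hydride from copper to the inner carbon of a bound alkene. At the start Cu4 carries bis(dimethylphosphino)benzene, and the same metal holds H4 and, side-on, the alkene C1-C3. Within that alkene, C3 is the carbon attached to the ring, and C1 is the terminal carbon with two hydrogens. By the drawing, C3-H4 forms, and Cu4-H4 and Cu4-C3 break. C1 stays on Cu4 and becomes the alkyl carbon of the product, while C3 ends as a carbon with two hydrogens between C1 and the ring.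

The drawing leaves some matters open. Which way does the addition run? The drawing set the direction of addition, the calculation did not choose it, and the direction that puts Cu4 on C3 is not covered here. Does the hydride have another target in this molecule, such as the unsaturated chain? Whether the hydride would take another group of the molecule first was not examined. Which spin state applies? All three points were computed with paired spins, as a singlet. The source of the coordinates and energies is OrbMol v2 (a neural network potential); the potential was trained to reproduce ωB97M-V/def2-TZVPD, and geometries and energies carry a correction from a small network, which learned at that level from related steps but from none that leave copper on the end carbon.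

What happens to the shape along the way? Start with the carbon that receives the hydrogen. Cu4-C3 is 2.13 Å at the outset and 2.08 Å at the top. Then follow the hydrogen itself as it leaves the metal. Cu4-H4 passes from 1.59 Å at the outset to 1.61 Å at the top. C3-H4 is 1.65 Å at the top, and at the outset C3-C1 is 1.37 Å, at the top 1.43 Å. Bond lengths at the end are left out, as too few were checked.

How much energy does the shift take, and what does it give back? The zero is the starting minimum, with gas-phase electronic energy. The hydride shift takes a climb of 9.5 kcal/mol to the saddle point. A single starting conformer stands behind the barrier. Counted from the start, the final form is 18.0 kcal/mol lower, and that leaves 27.5 kcal/mol for the reverse step. One caution belongs with these energies: the electronic energies hold no zero-point energy, while a hydrogen moves in this step.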